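`C[CH:4](C)[S:7][S@:6](C(F)(F)F)=[O:8]`

Read the drawing like any bench chemist would. An isopropyl group sits on S7, S7 is bonded to S6, and S6 carries the oxygen O8 and one more group. That group is what changes: trifluoromethyl in `CC(C)S[S@@](=O)C(F)(F)F`, cyclopropyl in `CC(C)S[S@@](=O)C1CC1`. The trifluoromethyl member, as drawn, reacts like this: `C[CH:4](C)[S:7][S@:6](C(F)(F)F)=[O:8]>>C[C:4](C)=[S:7].FC(F)(F)[S:6][OH:8]`. The cyclopropyl member does the same. H4-O8 forms while H4-C4 and S7-S6 break in the same step, and the reacting atoms form a ring of five atoms at the transition state. C4-S7 rises to a double bond and S6-O8 drops to a single bond, giving a thioketone and a sulfenic acid. The changed group stands directly on S6, an atom that loses a bond, and next to O8, the atom that picks up the hydrogen.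

One would expect the group on S6 to act on two things: how basic O8 is and how well the S6 fragment leaves. The forecaster reasoned that the sulfur-sulfur bond would run ahead of the hydrogen transfer and that negative charge would gather on the leaving fragment. The forecaster expected the trifluoromethyl group to stabilise that charge and to ease the departure. It reasoned that the loss of basicity at O8 would be the smaller penalty. The forecaster thought a cyclopropyl group would make O8 slightly more basic and leave the departing fragment less stabilised. The forecaster concluded that the trifluoromethyl member would have the lower barrier, and it guessed a figure for the gap.

The level is ωB97M-V/def2-TZVP//B3LYP-D3(BJ)/def2-SVP in the gas phase, the energies are given in electronic energy and a barrier is counted from the reactant at its lowest located minimum, unless something else is named. The blind forecast that the trifluoromethyl member would have the lower barrier holds: the barrier in electronic energy above the reactant at its lowest located minimum at ωB97M-V/def2-TZVP//B3LYP-D3(BJ)/def2-SVP in the gas phase for the cyclopropyl member, 31.4 kcal/mol, is higher than that for the trifluoromethyl member, 28.9 kcal/mol. As for the size of the gap, the blind forecast of 3.0 kcal/mol for the gap by which the trifluoromethyl member would lie below the other, both barriers taken in electronic energy above the reactant at its lowest located minimum at ωB97M-V/def2-TZVP//B3LYP-D3(BJ)/def2-SVP in the gas phase, came out 0.5 kcal/mol too large, which counts as a hit. Going from the trifluoromethyl member to the cyclopropyl member, the barrier in electronic energy above the reactant at its lowest located minimum at ωB97M-V/def2-TZVP//B3LYP-D3(BJ)/def2-SVP in the gas phase of the cyclopropyl member lies 2.5 kcal/mol above that of the trifluoromethyl member.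

Now the two transition states. For how far each bond has come, bond orders are Wiberg bond orders in the IAO basis, at B3LYP-D3(BJ)/def2-SVP. The transition state is central in both members. The group stands next to O8. The bond to ask about next is H4-O8: H4-O8 at the transition state of the trifluoromethyl member, 1.27 Å, is longer than that bond at the transition state of the cyclopropyl member, 1.22 Å. The other end of the hydrogen transfer is H4-C4: H4-C4 at the transition state of the trifluoromethyl member, 1.33 Å, is shorter than that bond at the transition state of the cyclopropyl member, 1.37 Å. That leaves S7-S6, the bond on the atom that carries the group, along with the overall progress: the two members are about the same in the S7-S6 distance, the mean share of their change in bond order that the three forming and breaking bonds have made and the synchronicity, all at the transition state. Within the trifluoromethyl member, at the transition state of the trifluoromethyl member, H4-O8, H4-C4 and S7-S6 are about equally far along. Turning to the cyclopropyl member, H4-O8 and H4-C4 are about equally far along at the transition state of the cyclopropyl member.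

The step ends with the two product molecules apart. The reaction energy in electronic energy between the separate, relaxed molecules of the two sides at ωB97M-V/def2-TZVP//B3LYP-D3(BJ)/def2-SVP in the gas phase for the cyclopropyl member, 17.4 kcal/mol, is higher than that for the trifluoromethyl member, 11.3 kcal/mol. Back to the barriers once more: the barrier in electronic energy above the reactant at its lowest located minimum at B3LYP-D3(BJ)/def2-SVP in the gas phase for the trifluoromethyl member, 16.4 kcal/mol, is lower than that for the cyclopropyl member, 18.6 kcal/mol.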